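`O=C1CC[N+:5](=[CH2:9])[N-:8]1.CN(C)C(=O)[CH:3]=[CH2:7]>>CN(C)C(=O)[C@H:3]1[N:8]2C(=O)CC[N:5]2[CH2:9][CH2:7]1`

`O=C1CC[N+:5](=[CH2:9])[N-:8]1.COC(OC)[CH:3]=[CH2:7]>>COC(OC)[C@@H:3]1[N:8]2C(=O)CC[N:5]2[CH2:9][CH2:7]1`

The two reactions shown share their class: either one, taken from left to right as drawn, is a 1,3-dipolar cycloaddition of an azomethine imine to an alkene.

Both reactions start from one and the same left-hand partner, `[CH2:9]=[N+:5]1CCC(=O)[N-:8]1`: a five-membered ring in which the carbonyl carbon is bonded to N8, which carries the formal negative charge, and in which N5 carries the formal positive charge and a double bond to the exocyclic methylene carbon C9. The other partner on the left-hand side is in each case a terminal alkene, with the double bond C7-C3 between the methylene carbon C7 and the substituted carbon C3: `[CH2:7]=[CH:3]C(=O)N(C)C` in the dimethylcarbamoyl member, `[CH2:7]=[CH:3]C(OC)OC` in the dimethoxymethyl member. The right-hand side of each reaction holds a single molecule, `CN(C)C(=O)[C@@H:3]1[CH2:7][CH2:9][N:5]2CCC(=O)[N:8]12` in the dimethylcarbamoyl member and `COC(OC)[C@H:3]1[CH2:7][CH2:9][N:5]2CCC(=O)[N:8]12` in the dimethoxymethyl member. It has two bonds that the left-hand side lacks: C9-C7 and N8-C3. These close a new five-membered ring of C3, N8, N5, C9 and C7, which shares N5 and N8 with the original ring. C9-N5 drops to a single bond, as does C7-C3, and the formal charges on N5 and N8 are gone. The one group that is changed is the substituent on C3: a dimethylcarbamoyl group in the dimethylcarbamoyl member, a dimethoxymethyl group in the dimethoxymethyl member. On both sides of each reaction it sits directly on C3, an atom whose bonds change.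

The reaction energies compared are electronic ones, for the gas phase; at neither level is a structure relaxed again: reactants and products stand as optimised at B3LYP-D3(BJ)/def2-SVP; either member's reaction energy is a difference between the separate, relaxed molecules of the two sides: right-hand side less left-hand side; which member has the lower, that is the more negative, reaction energy is said only for differences above 1.0 kcal/mol. Taken at B3LYP-D3(BJ)/def2-SVP, the reaction energy is -46.0 kcal/mol in the dimethylcarbamoyl member's case and -49.5 kcal/mol in the dimethoxymethyl member's: a difference of 3.5 kcal/mol, and the dimethoxymethyl member lies lower. At ωB97M-V/def2-TZVP the dimethylcarbamoyl member shows a reaction energy of -47.8 kcal/mol, the dimethoxymethyl member one of -50.1 kcal/mol; the difference comes to 2.3 kcal/mol, and the lower value belongs to the dimethoxymethyl member. Subtracting the dimethylcarbamoyl member's reaction energy from the dimethoxymethyl member's gives the energy of a formal exchange: the dimethoxymethyl member's reaction forwards, the dimethylcarbamoyl member's backwards. Between B3LYP-D3(BJ)/def2-SVP and ωB97M-V/def2-TZVP the shifts in reaction energy are -1.8 kcal/mol for the dimethylcarbamoyl member, -0.6 kcal/mol for the dimethoxymethyl member; the difference was -3.5 kcal/mol and becomes -2.3 kcal/mol: a change of 1.2 kcal/mol. For 288 counted pairs from 303 reactions of the class, by size, reaction energies shift by 2.0 kcal/mol in the median and differences change by 0.5 kcal/mol; eight in ten differences change by no more than 1.0 kcal/mol; 200 pairs can be ranked at B3LYP-D3(BJ)/def2-SVP, and at ωB97M-V/def2-TZVP the ranking is unchanged in 180, reversed in none and lost, as too close, in 20; this pair is one of the pairs counted for the class. In the case of one more pair from this class, take the difference at ωB97M-V/def2-TZVP to be its value at B3LYP-D3(BJ)/def2-SVP: within 1.0 kcal/mol of that value eight times out of ten; the ranking is kept in 180 of 200 ranked pairs; single reaction energies are shifted at least twice as much, 2.0 kcal/mol against 0.5 kcal/mol in the median; the 1.0 kcal/mol reflects how the differences scatter, not how accurate either level is. In this pair the difference changes by 1.2 kcal/mol, outside the rule's 1.0 kcal/mol; the ranking is the same both times: the dimethoxymethyl member lies lower at B3LYP-D3(BJ)/def2-SVP and at ωB97M-V/def2-TZVP.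

How often such an estimate holds was counted on some computed cases of the class; for further cases it may hold less often.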